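In `[CH:4]#[N+:2][CH2-:7].CN(C)/[CH:6]=[CH:3]/C#N>>CN(C)[C@H:6]1[CH2:7][N:2]=[CH:4][C@@H:3]1C#N`, a dimethylamino group sits on C6 and a cyano group on C3, the two alkene carbons, and each of these atoms carries one hydrogen. The step drawn here, read from left to right, is a 1,3-dipolar cycloaddition of a nitrile ylide to an alkene. The nitrile ylide `[CH:4]#[N+:2][CH2-:7]` is a chain of three atoms, C4, N2 and C7: C4 bears one hydrogen and is joined to N2 by a triple bond, N2 carries the formal positive charge, and C7, a methylene end, carries the formal negative charge. The alkene `CN(C)/[CH:6]=[CH:3]/C#N` is drawn with its two substituents trans across C3-C6. C4-C3 forms and joins the hydrogen-bearing end of the ylide to the cyano-bearing carbon. C7-C6 forms and joins the methylene end to the carbon with the dimethylamino group. C3-C6 drops to a single bond. The carbon-nitrogen triple bond of the ylide appears as a double bond in the product `CN(C)[C@H:6]1[CH2:7][N:2]=[CH:4][C@@H:3]1C#N`, a neutral five-membered ring of C3, C4, N2, C7 and C6. C3 and C6 are drawn as stereocentres in it. Every structure stays as optimised in the gas phase; a solvent model changes the energy alone; every barrier is taken from the separated molecules; the level is B3LYP-D3(BJ)/def2-SVP throughout, and the kind of energy is electronic. This step's barrier stands at 9.9 kcal/mol in the gas phase and at 13.6 kcal/mol in a conductor-like polarizable continuum model of acetonitrile, and the shift is +3.7 kcal/mol. Looking at all 166 counted steps of this class, the same change of medium shifts the barrier by +1.8 kcal/mol in the median, and by +0.8 kcal/mol to +2.7 kcal/mol in eight of ten; this step is one of the counted; it lies above that span. With a further step of the class in view, to get the barrier in the conductor-like model of acetonitrile, add 1.8 kcal/mol to the one in the gas phase, plus or minus 1.0 kcal/mol (so far does the span reach from its median); no error of a continuum model is in that margin, only the spread of the shift; more than half of the median shift is margin here (1.0 kcal/mol of 1.8 kcal/mol): the direction carries to a further step, the size much less so. Worked through for this step, 9.9 kcal/mol plus 1.8 kcal/mol equals 11.7 kcal/mol; the calculation in the conductor-like model of acetonitrile gives 13.6 kcal/mol, a distance of 1.9 kcal/mol, outside the margin; the barrier in the gas phase, left as it is, lies 3.7 kcal/mol from the value computed in the conductor-like model of acetonitrile.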